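The groups on and next to the reacting atoms can be read straight from the drawing: `O=[C:3]1[CH2:7]/[C:1](=C\c2ccoc2)[O:5]1>>O=[C:3]=[CH2:7].C(c1ccoc1)=[C:1]=[O:5]`. The step drawn here, read from left to right, is a [2+2] cycloreversion of a 4-alkylidene beta-lactone to two ketenes. The reactant `O=[C:3]1[CH2:7]/[C:1](=C\c2ccoc2)[O:5]1` is built on a four-membered ring of C1, O5, C3 and C7. C3 is a carbonyl carbon bonded to the ring oxygen O5, and this pair is the ester group of the lactone. C7 is a methylene carbon lying between C3 and C1. C1 carries no hydrogen: it is bonded to O5 and C7 and has an exocyclic double bond to a carbon with one hydrogen. That carbon bears a furan ring, joined through a ring carbon that is not next to the furan oxygen. Two bonds break, C7-C1 and C3-O5, and they lie opposite each other in the ring. C7-C3 rises to a double bond, giving ketene itself, `C=C=O`. O5-C1 also rises to a double bond, giving the furan-bearing ketene `[O:5]=[C:1]=Cc1ccoc1`, in which C1 is double-bonded both to O5 and to the carbon that carries the furan. As its zero a barrier has the reactant at its lowest located minimum; a solvent model enters by single points alone, on the geometries optimised in the gas phase; barriers are told in electronic energy, at B3LYP-D3(BJ)/def2-SVP. For this step the calculation gives a barrier of 49.2 kcal/mol in the gas phase and of 46.6 kcal/mol in a conductor-like polarizable continuum model of toluene; that makes a shift of -2.6 kcal/mol. Across the 55 steps counted in this class, the same change of medium shifts the barrier by -2.5 kcal/mol in the median, and by -3.6 kcal/mol to -1.5 kcal/mol in eight of ten; this step, itself counted, lies within that span. Should a further step of the class come up, its barrier in the gas phase less 2.5 kcal/mol stands for the one in the conductor-like model of toluene, plus or minus 1.1 kcal/mol, the farthest that the span runs from its median; no error of a continuum model is in that margin, only the spread of the shift. For the step at hand, 49.2 kcal/mol less 2.5 kcal/mol gives 46.7 kcal/mol; the calculation in the conductor-like model of toluene gives 46.6 kcal/mol; the two lie 0.1 kcal/mol apart, inside the margin; without the 2.5 kcal/mol of the rule the gap is 2.6 kcal/mol.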